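`CC(C)(C)[C:3]1=[C:5](C#N)[C@@H:7]2O[C@H:8]1[CH:4]=[CH:2]2`

Bonds to break: C7-C5 and C8-C3, in `CC(C)(C)[C:3]1=[C:5](C#N)[C@@H:7]2O[C@H:8]1[CH:4]=[CH:2]2>>CC(C)(C)[C:3]#[C:5]C#N.o1[cH:7][cH:2][cH:4][cH:8]1`. Bonds to make between atoms that start apart: none. As drawn, from left to right, this step is a retro-Diels-Alder loss of an alkyne from a 7-oxanorbornadiene to a furan.

Going through the reactant `CC(C)(C)[C:3]1=[C:5](C#N)[C@H:7]2[CH:2]=[CH:4][C@@H:8]1O2` atom by atom. The carbon skeleton is a six-membered ring running C3, C5, C7, C2, C4, C8, and one oxygen bridges C7 and C8. That bridge also gives two five-membered rings, each holding the oxygen, C7 and C8: one closes through C3 and C5, the other through C2 and C4. The ring has two double bonds, C3-C5 and C2-C4, and they lie on opposite sides of the C7 and C8 pair.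

Now the substituents, which is where the two sides differ. C2 and C4 each carry one hydrogen and nothing else. C7 and C8 also carry one hydrogen each, plus the bridging oxygen. All the substitution sits on the other double bond: C3 bears a tert-butyl group and C5 bears a cyano group. The two breaking bonds are therefore different as drawn. C7-C5 ends at the carbon with the cyano group, and C8-C3 ends at the carbon with the tert-butyl group.

What happens to the remaining bonds, reading the drawn products. With C7-C5 and C8-C3 gone, C3 and C5 leave as the alkyne `CC(C)(C)[C:3]#[C:5]C#N`, where C3-C5 is a triple bond with the tert-butyl group at one end and the cyano group at the other. The other fragment is furan, `[cH:4]1[cH:2][cH:7]o[cH:8]1`. Its five-membered ring is made of the bridging oxygen, C7, C2, C4 and C8, and both carbon-oxygen bonds stay in place. In that ring C7-C2 rises to a double bond, C4-C8 rises to a double bond, and C2-C4 drops to a single bond. The hydrogens stay on their carbons throughout.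

A bond's progress is the share made of its change in Wiberg bond order from end to end of the path; the energies, electronic, in the gas phase, at B3LYP-D3(BJ)/def2-SVP, count from the minimum at the reactant end of the path. 31.5 kcal/mol up to the saddle point, +5.5 kcal/mol from end to end of the path. At the saddle point C7-C5 measures 2.30 Å (bond order 0.30) and C8-C3 measures 2.03 Å (bond order 0.46). At the saddle point the two breaking bonds have come 60% of their way on the mean; its class, 224 steps computed alike, has a median of 60%, with eight of ten from 59% to 63%: this step lies at that median. These steps split at their median reaction energy, +11.2 kcal/mol: the less uphill half has its saddle points at a median of 60%, the other half at 61%: within a point of each other: in this class the two halves do not part; this step is of the less uphill half. Three classes computed alike, in the order of their median reaction energies, each with that median and with the median of how far the bonds have come at its saddle points: 238 steps of the kind a hydride shift from boron to carbon in the Lewis adduct of a borane and a carbonyl compound: -37.7 kcal/mol, 9%; 54 steps of the kind a 1,4-shift of a hydrogen from the syn alkyl group of a carbonyl oxide to its end oxygen: -17.3 kcal/mol, 44%; this step's own class, 224 steps: +11.2 kcal/mol, 60%. On a next step of this step's class allow for 3 points to either side of the class's median: eight of ten or more of its steps lie within that. With the geometries unchanged, a better level, ωB97M-V/def2-TZVP, gives this step a barrier of 39.0 kcal/mol and a reaction energy of +11.8 kcal/mol. At ωB97M-V/def2-TZVP the median reaction energy for this step's class would be about +14 kcal/mol in place of +11.2 kcal/mol.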